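`C[C:7](=O)[O:9]/[C:4](C)=[C:2](/[N+](=O)[O-])[C:5](C(F)(F)F)=[O:6]>>C[C:7](=O)[O:6]/[C:5](C(F)(F)F)=[C:2](/[N+](=O)[O-])[C:4](C)=[O:9]`

`C[C:7](=O)[O:9]/[C:4](C)=[C:2](/Br)[C:5](C(F)(F)F)=[O:6]>>C[C:7](=O)[O:6]/[C:5](C(F)(F)F)=[C:2](/Br)[C:4](C)=[O:9]`

Read from left to right, both reactions drawn here are of one class: each is a 1,5-shift of an acyl group between the two oxygens of an enol ester of a 1,3-dicarbonyl compound.

One group separates the two structures: the nitro member carries a nitro group on C2 where the bromo member carries a bromine atom. The rest of the drawing is alike. Each starting molecule is an enol acetate of a diketone whose two ends differ. C4 bears a methyl group and the oxygen O9, and it is double-bonded to C2. C2 is also joined to the ketone carbon C5, which bears a trifluoromethyl group and the carbonyl oxygen O6. The acetyl carbon C7 is bonded to O9.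

In both reactions the acetyl group passes from one oxygen to the other: O6-C7 forms and O9-C7 breaks. The chain between the oxygens rearranges in the same step: C4-O9 rises to a double bond, O6-C5 drops to a single bond, C5-C2 rises to a double bond and C2-C4 drops to a single bond.

The changed group stands on C2, the middle atom of the three-carbon chain. C2 is bonded to none of O6, O9 and C7. It is next to C4 and C5, the two carbons that carry those oxygens, and two bonds from each oxygen.

In each product, C5 carries the trifluoromethyl group and the acetylated oxygen O6, and C4 is a methyl ketone carbon with O9 as its carbonyl oxygen. The nitro group or bromine atom remains on C2.

One set of geometries, from B3LYP-D3(BJ)/def2-SVP, serves both kinds of energy, and the harmonic frequencies come from there too; a barrier means, for both members, the height above the reactant at its lowest located minimum; the numbers compared are barriers at B3LYP-D3(BJ)/def2-SVP in the gas phase; two barriers that lie 1.0 kcal/mol or less apart count as too close to call; for the free energies every molecule counts as an ideal gas at 1 atm and 298.15 K.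

In electronic energy the calculation gives 12.0 kcal/mol for the nitro member and 13.4 kcal/mol for the bromo member; the nitro member's is the lower by 1.4 kcal/mol.

In free energy the barrier is 13.2 kcal/mol for the nitro member and 14.4 kcal/mol for the bromo member; the nitro member's is the lower by 1.2 kcal/mol.

Going from electronic energy to free energy, the barrier of the nitro member moves by +1.2 kcal/mol, that of the bromo member by +1.0 kcal/mol: the gap (the bromo member's barrier less the nitro member's) goes from +1.4 kcal/mol to +1.2 kcal/mol and so moves by 0.2 kcal/mol.

For the 311 pairs counted in this class, which 235 reactions make up, a gap moves by 0.4 kcal/mol in the median where a barrier moves by 0.6 kcal/mol (sizes alone), and by 0.7 kcal/mol or less in eight pairs of ten; the order that is called in electronic energy, in 175 pairs, stands in free energy in 148, is turned round in none and is too close to call in 27; this pair is among those counted.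

Turning to a further pair of the class, the gap in electronic energy carries over to free energy as it is, within 0.7 kcal/mol in eight cases of ten; the barriers themselves move somewhat further: 0.6 kcal/mol in the median against 0.4 kcal/mol, less than twice as far; how true the harmonic treatment is lies outside these numbers.

This pair's gap moves by 0.2 kcal/mol, within the 0.7 kcal/mol that eight of ten keep; the nitro member has the lower barrier in electronic energy and in free energy alike: the order holds.

How often such an estimate holds was counted on some computed cases of the class; for further cases it may hold less often.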